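What happens when `C=CC#[N+][O-]` meets `COC(=O)C1=CC(=O)C=CC1=O`: how many ways can the two combine, and what does each way look like at its transition state?

All four paths begin from those same two molecules. They differ in which ring double bond reacts and in which end of the small molecule goes to which ring carbon. Look at the small molecule with its labels, `C=C[C:8]#[N+:4][O-:3]`: a vinyl group stands on C8, a triple bond joins C8 and N4, N4 has a formal positive charge and O3 a formal negative one. Its two ends, C8 and O3, are the atoms that take new partners.

The other molecule has a six-membered ring with two ketone groups and two carbon-carbon double bonds. Labelled one way, `COC(=O)[C:7]1=[CH:6]C(=O)C=CC1=O`, it shows the double bond C7-C6, with the ester group on C7 and a hydrogen on C6. Labelled the other way, `COC(=O)C1=CC(=O)[CH:10]=[CH:2]C1=O`, it shows the double bond C2-C10, with a hydrogen on each carbon.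

Each path joins C8 and O3 to the two carbons of one of these double bonds, and the reacting atoms form a ring of five atoms at the transition state. As drawn, C8-N4 ends as a double bond, and the ring double bond that reacts drops to a single bond. On path 1, C8-C7 and O3-C6 form: `C=C[C:8]#[N+:4][O-:3].COC(=O)[C:7]1=[CH:6]C(=O)C=CC1=O>>C=C[C:8]1=[N:4][O:3][C@@H:6]2C(=O)C=CC(=O)[C@:7]12C(=O)OC`. On path 2, the same double bond reacts the other way round, and C8-C6 and O3-C7 form: `C=C[C:8]#[N+:4][O-:3].COC(=O)[C:7]1=[CH:6]C(=O)C=CC1=O>>C=C[C:8]1=[N:4][O:3][C@:7]2(C(=O)OC)C(=O)C=CC(=O)[C@H:6]12`. On path 4, C8-C2 and O3-C10 form: `C=C[C:8]#[N+:4][O-:3].COC(=O)C1=CC(=O)[CH:10]=[CH:2]C1=O>>C=C[C:8]1=[N:4][O:3][C@H:10]2C(=O)C=C(C(=O)OC)C(=O)[C@@H:2]12`. Path 3 turns that round, with C8-C10 and O3-C2 as the new bonds: `C=C[C:8]#[N+:4][O-:3].COC(=O)C1=CC(=O)[CH:10]=[CH:2]C1=O>>C=C[C:8]1=[N:4][O:3][C@H:2]2C(=O)C(C(=O)OC)=CC(=O)[C@@H:10]12`.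

How high is the barrier on each path, and how do the paths stand against one another? What do the transition states look like, bond by bond?

Two conventions come before the answers. What follows is electronic energy at ωB97M-V/def2-TZVP on geometries from B3LYP-D3(BJ)/def2-SVP in the gas phase wherever nothing else is named, with each barrier counted from the separated molecules. The bond orders are of Wiberg's kind, in the IAO basis, at B3LYP-D3(BJ)/def2-SVP.

Start with path 1, where C8 meets the carbon with the ester group. How far has each new bond come? C8-C7 has made 31% of its change in bond order at the transition state of path 1, and O3-C6 has made 33% of its change in bond order. In the calculation this transition state comes to a 7.2 kcal/mol barrier in electronic energy above the separated molecules at ωB97M-V/def2-TZVP//B3LYP-D3(BJ)/def2-SVP in the gas phase on path 1.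

Now swap the ends on the same double bond: C8 goes to C6, the carbon with the hydrogen, and O3 goes to C7, the carbon with the ester group. Here C8-C6 has made 37% of its change in bond order at the transition state of path 2, while O3-C7 has made 22% of its change in bond order. The computed structure shows a 6.9 kcal/mol barrier in electronic energy above the separated molecules at ωB97M-V/def2-TZVP//B3LYP-D3(BJ)/def2-SVP in the gas phase on path 2.

Move across the ring to C2-C10. With C8 going to C2 and O3 going to C10, C8-C2 has made 34% of its change in bond order at the transition state of path 4, and O3-C10 has made 26% of its change in bond order. This saddle point, as computed, has an 8.1 kcal/mol barrier in electronic energy above the separated molecules at ωB97M-V/def2-TZVP//B3LYP-D3(BJ)/def2-SVP in the gas phase on path 4.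

Swap those ends in turn, C8 going to C10 and O3 going to C2: C8-C10 has made 33% of its change in bond order at the transition state of path 3, and O3-C2 has made 26% of its change in bond order. For this one the calculation finds an 8.3 kcal/mol barrier in electronic energy above the separated molecules at ωB97M-V/def2-TZVP//B3LYP-D3(BJ)/def2-SVP in the gas phase on path 3.

Put paths 1 and 2 beside each other: the barrier in electronic energy above the separated molecules at ωB97M-V/def2-TZVP//B3LYP-D3(BJ)/def2-SVP in the gas phase of path 2 and that of path 1 lie 0.3 kcal/mol apart, which counts as about the same. Path 2 and path 1 lie too close to name a winner. Next, path 4 beside path 2: going from path 4 to path 2 lowers the barrier in electronic energy above the separated molecules at ωB97M-V/def2-TZVP//B3LYP-D3(BJ)/def2-SVP in the gas phase by 1.2 kcal/mol, from 8.1 kcal/mol to 6.9 kcal/mol. And path 3 beside path 2: going from path 3 to path 2 lowers the barrier in electronic energy above the separated molecules at ωB97M-V/def2-TZVP//B3LYP-D3(BJ)/def2-SVP in the gas phase by 1.4 kcal/mol, from 8.3 kcal/mol to 6.9 kcal/mol. The four barriers span a range of 1.4 kcal/mol between the lowest and the highest value of the barrier in electronic energy above the separated molecules at ωB97M-V/def2-TZVP//B3LYP-D3(BJ)/def2-SVP in the gas phase in the series.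

Now the transition states, one question at a time. How evenly do the two new bonds advance on each path? In rising order of the synchronicity at the transition state: path 2, 0.74; path 4, 0.87, and path 3, 0.88, about the same; path 1, 0.98. What is the direction of the difference on path 2? At the transition state of path 2, C8-C6 is further along than O3-C7. And where does each transition state stand along its path? The transition state is early in all four paths.

That leaves the four products. The calculation ranks the reactions that lead to them: in rising order of the reaction energy in electronic energy between the separate, relaxed molecules of the two sides at ωB97M-V/def2-TZVP//B3LYP-D3(BJ)/def2-SVP in the gas phase: path 2, -44.8 kcal/mol; path 3, -43.7 kcal/mol, and path 4, -43.6 kcal/mol, about the same; path 1, -42.1 kcal/mol. Does the reaction energy go along with the barrier here?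

Among the four paths, in two of the three pairs that differ in both, the lower barrier in electronic energy above the separated molecules at ωB97M-V/def2-TZVP//B3LYP-D3(BJ)/def2-SVP in the gas phase goes with the lower reaction energy between the separate, relaxed molecules of the two sides, in the other one with the higher: the two do not go one way together.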